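Question: for the rearrangement `C[C:7](=[CH2:5])[O:8][CH2:4]/[CH:2]=[CH:3]/CC#N>>C[C:7]([CH2:5][C@@H:3](CC#N)[CH:2]=[CH2:4])=[O:8]`, how high is the barrier at each of the levels applied to it, and by how much does each one differ from the level at which the structures were optimised?

Answer. The bonds come first. C5-C3 forms and O8-C4 breaks. Around these two changes the drawn structures reorganise: C7-O8 rises to a double bond, C4-C2 rises to a double bond, C5-C7 drops to a single bond, and C2-C3 drops to a single bond. The reactant `[CH2:5]=[C:7](C)[O:8][CH2:4]/[CH:2]=[CH:3]/CC#N` is an ether in which O8 links the vinylic carbon C7 to the methylene carbon C4. The product `[CH2:4]=[CH:2][C@H:3](CC#N)[CH2:5][C:7](C)=[O:8]` is a ketone with a terminal vinyl group, and C3, which carries the cyanomethyl group, is now a stereocentre bonded to C5. The atoms C5, C7, O8, C4, C2 and C3 are the ones that take part. At the saddle point the reacting atoms form a ring of six atoms, and its shape is a boat.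

The saddle point and the minima on both sides were optimised at B3LYP-D3(BJ)/def2-SVP in the gas phase. Every other level is a single point on those structures. Two things are open. What barrier does each level assign to this step? Which way, and by how much, does each stand against the level of the optimisation?

An energy needs a convention, which is this: barriers are counted from the reactant at its lowest located minimum; unless something else is named they are given in electronic energy, in the gas phase, at B3LYP-D3(BJ)/def2-SVP.

With the optimisation's own method, the step has a 29.5 kcal/mol barrier in electronic energy above the reactant at its lowest located minimum at B3LYP-D3(BJ)/def2-SVP in the gas phase. Staying with the same family of names, the single point next in line yields a 27.9 kcal/mol barrier in electronic energy above the reactant at its lowest located minimum at B3LYP-D3(BJ)/6-31G(d)//B3LYP-D3(BJ)/def2-SVP in the gas phase. Then comes a 35.0 kcal/mol barrier in electronic energy above the reactant at its lowest located minimum at B3LYP/def2-SVP//B3LYP-D3(BJ)/def2-SVP in the gas phase. Beside it stands a 33.4 kcal/mol barrier in electronic energy above the reactant at its lowest located minimum at B3LYP/6-31G(d)//B3LYP-D3(BJ)/def2-SVP in the gas phase. A further single point finds a 32.9 kcal/mol barrier in electronic energy above the reactant at its lowest located minimum at PBE0-D3(BJ)/def2-SVP//B3LYP-D3(BJ)/def2-SVP in the gas phase. The remaining one has a 36.7 kcal/mol barrier in electronic energy above the reactant at its lowest located minimum at M06-2X/def2-TZVP//B3LYP-D3(BJ)/def2-SVP in the gas phase.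

The reaction energies are taken in the same sequence. The calculation gives a reaction energy of -20.4 kcal/mol in electronic energy between the separate, relaxed molecules of the two sides at B3LYP-D3(BJ)/def2-SVP in the gas phase. The single points supply a reaction energy of -21.5 kcal/mol in electronic energy between the separate, relaxed molecules of the two sides at B3LYP-D3(BJ)/6-31G(d)//B3LYP-D3(BJ)/def2-SVP in the gas phase, then a reaction energy of -17.6 kcal/mol in electronic energy between the separate, relaxed molecules of the two sides at B3LYP/def2-SVP//B3LYP-D3(BJ)/def2-SVP in the gas phase. They continue with a reaction energy of -18.7 kcal/mol in electronic energy between the separate, relaxed molecules of the two sides at B3LYP/6-31G(d)//B3LYP-D3(BJ)/def2-SVP in the gas phase. For the two other names the results are a reaction energy of -21.3 kcal/mol in electronic energy between the separate, relaxed molecules of the two sides at PBE0-D3(BJ)/def2-SVP//B3LYP-D3(BJ)/def2-SVP in the gas phase and a reaction energy of -18.8 kcal/mol in electronic energy between the separate, relaxed molecules of the two sides at M06-2X/def2-TZVP//B3LYP-D3(BJ)/def2-SVP in the gas phase.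

Now the differences in the barrier, level by level. Set against B3LYP-D3(BJ)/def2-SVP, B3LYP-D3(BJ)/6-31G(d)//B3LYP-D3(BJ)/def2-SVP lowers the barrier, counted from the reactant at its lowest located minimum, by 1.6 kcal/mol, both in electronic energy in the gas phase. Set against B3LYP-D3(BJ)/def2-SVP, B3LYP/def2-SVP//B3LYP-D3(BJ)/def2-SVP raises the barrier, counted from the reactant at its lowest located minimum, by 5.4 kcal/mol, both in electronic energy in the gas phase. Set against B3LYP-D3(BJ)/def2-SVP, B3LYP/6-31G(d)//B3LYP-D3(BJ)/def2-SVP raises the barrier, counted from the reactant at its lowest located minimum, by 3.8 kcal/mol, both in electronic energy in the gas phase. Set against B3LYP-D3(BJ)/def2-SVP, PBE0-D3(BJ)/def2-SVP//B3LYP-D3(BJ)/def2-SVP raises the barrier, counted from the reactant at its lowest located minimum, by 3.3 kcal/mol, both in electronic energy in the gas phase. Set against B3LYP-D3(BJ)/def2-SVP, M06-2X/def2-TZVP//B3LYP-D3(BJ)/def2-SVP raises the barrier, counted from the reactant at its lowest located minimum, by 7.2 kcal/mol, both in electronic energy in the gas phase.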